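`CC(C)([Si](C)(C)C)[CH:2]=[O+:4][BH3-:8]`

H8-C2 and B8-H8 are the two bonds you have to deal with in `CC(C)([Si](C)(C)C)[CH:2]=[O+:4][BH3-:8]>>CC(C)([Si](C)(C)C)[CH2:2][O:4][BH2:8]`. As drawn, from left to right, this step is a hydride shift from boron to carbon in the Lewis adduct of a borane and a carbonyl compound. What do you have on the left? An aldehyde whose oxygen, O4, is bonded to a boron, B8. C2 is the carbonyl carbon: it carries one hydrogen, a double bond to O4, and a carbon that bears two methyl groups and a trimethylsilyl group. The formal charges are plus on O4 and minus on B8. B8 holds three hydrogens, and H8 is one of them. And on the right? One neutral molecule, a borane with an alkoxy group on boron, and no formal charge on any atom. Which bond is new there? H8-C2 forms, so C2 carries two hydrogens on the product side. Which bonds are gone? B8-H8 breaks, which leaves B8 with two hydrogens and three neighbours in all. C2-O4 drops to a single bond. Where does that leave O4? It stands between C2 and B8, joined to each by a single bond. Reaction energies are differences between the reactant and the product, each at its lowest located minimum; the energies are electronic, in the gas phase; the geometries come from B3LYP-D3(BJ)/def2-SVP and stay the same at both levels. From B3LYP-D3(BJ)/def2-SVP to B3LYP-D3(BJ)/def2-TZVP this step's reaction energy goes from -31.6 kcal/mol to -30.3 kcal/mol: the reaction energy shifts by +1.3 kcal/mol. In this class, with 253 steps counted, the shift has its median at +1.1 kcal/mol; +0.3 kcal/mol to +1.5 kcal/mol holds eight of ten; this step, one of those counted, lies inside that span. As to a further step of the class, the estimate of the reaction energy at B3LYP-D3(BJ)/def2-TZVP is the value at B3LYP-D3(BJ)/def2-SVP plus 1.1 kcal/mol, with a margin of 0.8 kcal/mol (how far that span reaches from its median); such a margin covers the move from one level to the other and says nothing of the error left at the second. This step by the rule: -31.6 kcal/mol plus 1.1 kcal/mol comes to -30.5 kcal/mol; the calculation at B3LYP-D3(BJ)/def2-TZVP has -30.3 kcal/mol, a gap of 0.2 kcal/mol, inside the margin.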